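`[N-:8]=[N+:5]=[O:3].CC(C)(C)O[CH:1]=[C:4](C)C>>CC(C)(C)O[C@@H:1]1[O:3][N:5]=[N:8][C:4]1(C)C`

`[N-:8]=[N+:5]=[O:3].COC(OC)[CH:1]=[C:4](C)C>>COC(OC)[C@H:1]1[O:3][N:5]=[N:8][C:4]1(C)C`

Each of the two reactions drawn here, read from left to right, is a 1,3-dipolar cycloaddition of nitrous oxide to an alkene.

The single change between the two structures is the group on C1: a tert-butoxy group, joined to C1 through its oxygen, in the tert-butoxy member, and a dimethoxymethyl group, joined to C1 through a carbon that bears two methoxy groups and one hydrogen, in the dimethoxymethyl member. C1 is a reacting atom, and in both members the varied group stands directly on this atom, which receives a new bond. Everything else in the drawings is shared. The alkene carbons are C1 and C4; C1 holds one hydrogen besides the varied group, and C4 holds two methyl groups. Nitrous oxide is a three-atom chain, N8, N5, O3, with the negative formal charge on N8 and the positive one on N5. Two bonds form in both reactions: O3-C1 and N8-C4. No bond breaks. C1-C4 drops to a single bond, and O3-N5 drops to a single bond. Each product is a ring of five atoms, running C1, O3, N5, N8, C4 and back to C1, with a double bond between N5 and N8. The two methyl groups remain on C4, and the varied group remains on C1, the ring carbon bonded to O3.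

Both media use one set of geometries, optimised in the gas phase; no lower barrier is named where the two lie within 1.0 kcal/mol; electronic energy and the level B3LYP-D3(BJ)/def2-SVP apply to every barrier here; both members' barriers are counted from the separated molecules. The tert-butoxy member comes to a barrier of 19.5 kcal/mol in the gas phase, the dimethoxymethyl member to one of 23.2 kcal/mol, a gap of 3.7 kcal/mol with the tert-butoxy member as the lower. The barriers in a conductor-like polarizable continuum model of toluene are 19.3 kcal/mol for the tert-butoxy member and 23.3 kcal/mol for the dimethoxymethyl member; between the two lies a gap of 4.0 kcal/mol, the tert-butoxy member being the lower. The tert-butoxy member's barrier moves by -0.2 kcal/mol from the gas phase to the conductor-like model of toluene, the dimethoxymethyl member's by +0.1 kcal/mol; taken as the dimethoxymethyl member's barrier less the tert-butoxy member's, the gap is +3.7 kcal/mol in the gas phase and +4.0 kcal/mol in the conductor-like model of toluene, a move of 0.3 kcal/mol. For the 214 pairs counted in this class, which 201 reactions make up, the sizes of the moves have these medians: 0.2 kcal/mol for a barrier, 0.2 kcal/mol for a gap; for eight of ten gaps the move is 0.5 kcal/mol or less; counted over the 120 pairs whose gap is called in the gas phase: the same order in the conductor-like model of toluene in 114, the other order in none, too close to call in 6; this pair is among those counted. Should a further pair of this class come up, take the gap in the gas phase as the estimate of the gap in the conductor-like model of toluene, usually to within 0.5 kcal/mol; a barrier by itself moves by 0.2 kcal/mol in the median, no further than a gap (0.2 kcal/mol); the 0.5 kcal/mol comes from the spread of the gaps' moves and says nothing of the error of the continuum model. Worked on this pair: a move of 0.3 kcal/mol, within the allowance of 0.5 kcal/mol; the order of the two holds, with the tert-butoxy member the lower in the gas phase as in the conductor-like model of toluene.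

How often such an estimate holds was counted on some computed cases of the class; for further cases it may hold less often.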